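How high is the barrier for this step? Take the drawing first: `[RhH:3]<-1(<-[C-]#[O+])(<-[CH2:5]=[CH:4]1C[C@@H]1C(=O)C[C@@H]2[C@H]1[C@@H](CC=C)[C@H]([OH:6])C2)(<-[P](C(C)(C)C)(C(C)(C)C)C(C)(C)C)<-[C-:7]#[O+:1]>>[Rh:3](<-[C-:7]#[O+:1])(<-[C-]#[O+])([C@H:4]([CH3:5])C[C@@H]1C(=O)C[C@H]2C[C@@H]([OH:6])[C@@H]([C@H]21)CC=C)<-[P](C(C)(C)C)(C(C)(C)C)C(C)(C)C`. What happens here is a hydride shift from rhodium to the end carbon of a bound alkene. The alkene is C4 and C5, and a methylene link joins C4 to a fused pair of carbon rings; one ring holds a ketone, the other an allyl group and a hydroxyl group whose hydrogen is H6. The source of the geometries and energies is OrbMol v2, a neural network potential. At the start Rh3 carries tri-tert-butylphosphine and two carbon monoxide ligands. O1 sits on C7. As drawn, C5-H3 forms, and Rh3-H3 and Rh3-C5 break. This is one step of the cycle, from a complex taken as already formed. At the start the alkene lies across the line from Rh3 to H3, so its turn is part of the climb.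

The forecaster saw the kind of step, the drawing and a short note on the start, and no number. It read the start as a crowded hydride with a full electron count, and it reasoned that the alkene had to turn until C5, C4, Rh3 and H3 lay nearly in one plane, at a real cost, as the acceptor ligands favoured the original orientation and the ring-bearing substituent had to pass the tert-butyl groups. Hydrogen transfer itself it judged easy at rhodium, with H3 mobile and needing little motion, and it therefore looked for a modest barrier with turning and transfer merged into one demanding region. Putting the metal on substituted C4 added steric cost, it thought, while moving H3 to unsubstituted C5 was electronically comfortable. The product it pictured as a secondary alkyl short of a full electron count, gaining a strong carbon-hydrogen bond and relief from crowding, yet losing the alkene's donation and setting a bulky group beside the phosphine, and it settled on moderate exothermicity. The saddle point it placed somewhat early and hydride-like, with Rh3-H3 stretched only slightly and C5 still far from H3.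

OrbMol v2 approximates ωB97M-V/def2-TZVPD; a small network trained at that level on similar steps corrected its electronic energies. One arrangement of the ligands was computed. Gas-phase electronic energy is meant, counted from the first minimum. The answer to the question is a saddle point 18.9 kcal/mol above the start. The path was followed from one starting conformer. The guess for the barrier, 11.0 kcal/mol, came out 7.9 kcal/mol too low. The same path gives an activation barrier of 20.6 kcal/mol for the way back. Counted from the start, the final form is 1.7 kcal/mol lower. The guess for the end minus the start, -6.0 kcal/mol, turned out 4.3 kcal/mol too low. Zero-point energy is missing from the electronic energies, while a hydrogen moves in this step.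

Now the geometry. Rh3-H3 is 1.54 Å in the starting form and 1.61 Å at the top of the barrier. On Rh3-H3 at the saddle point the forecaster gave 1.65 Å, which is 0.04 Å too long. At the top of the barrier C5-H3 is 1.58 Å, in the final form 1.09 Å. On C5-H3 at the saddle point the forecaster named 1.72 Å, which is 0.14 Å too long. Rh3-C5 is 2.24 Å at the top of the barrier, and at the top of the barrier Rh3-C4 measures 2.14 Å. In the starting form C4-C5 is 1.38 Å, at the top of the barrier 1.43 Å, in the final form 1.53 Å. At the top of the barrier the angle Rh3-H3-C5 comes to 89°. Follow the hydroxyl group as well: H6···O1 is 2.2 Å in the starting form, 2.3 Å at the top of the barrier and 4.0 Å in the final form.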